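What do the drawn structures say before any energy is asked for? The reactant `C[c:3]1o[n:6][c:2](N)[c:7]1C` is a five-membered ring holding an oxygen atom and N6 side by side. C3 is bonded to the ring oxygen and bears a methyl group. C7, next to it, bears the second methyl group. C2 carries the amino group and sits between C7 and N6. In the product `C[C@:3]12O[N:6]1[C:2](N)=[C:7]2C` the same atoms are joined differently: C3-N6 forms, so C3, N6 and the oxygen atom now make a three-membered ring, fused to a four-membered ring of C3, C7, C2 and N6. C3 becomes a carbon with four single bonds, still carrying its methyl group, and the double bond is drawn between C2 and C7, with the amino group on one end and a methyl group on the other.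

How high is the saddle point between these two minima, and how does the answer depend on the level that is asked? Before any energy can be quoted, its convention has to be known: the level is B3LYP-D3(BJ)/def2-SVP in the gas phase and the energies are given in electronic energy, unless something else is named; a barrier is counted from the minimum at the reactant end of the path. At the geometry's own level the calculation finds a 91.6 kcal/mol barrier in electronic energy above the minimum at the reactant end of the path at B3LYP-D3(BJ)/def2-SVP in the gas phase. What lies at the other end of the path? The product minimum stands at a 69.4 kcal/mol reaction energy in electronic energy between the minima at the two ends of the path at B3LYP-D3(BJ)/def2-SVP in the gas phase.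

Next comes the question of what each other level makes of the same step. The closest in name is taken up to begin with, and it yields a 90.8 kcal/mol barrier in electronic energy above the minimum at the reactant end of the path at B3LYP/def2-SVP//B3LYP-D3(BJ)/def2-SVP in the gas phase. As for the difference, set against B3LYP-D3(BJ)/def2-SVP, B3LYP/def2-SVP//B3LYP-D3(BJ)/def2-SVP moves the barrier, counted from the minimum at the reactant end of the path, by 0.8 kcal/mol, which counts as about the same, both in electronic energy in the gas phase. For the product this level has a 68.4 kcal/mol reaction energy in electronic energy between the minima at the two ends of the path at B3LYP/def2-SVP//B3LYP-D3(BJ)/def2-SVP in the gas phase.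

Which number appears with another name and another basis set? The single points return an 89.9 kcal/mol barrier in electronic energy above the minimum at the reactant end of the path at M06-2X/def2-TZVP//B3LYP-D3(BJ)/def2-SVP in the gas phase. In this case, set against B3LYP-D3(BJ)/def2-SVP, M06-2X/def2-TZVP//B3LYP-D3(BJ)/def2-SVP lowers the barrier, counted from the minimum at the reactant end of the path, by 1.7 kcal/mol, both in electronic energy in the gas phase. The accompanying value for the product is a 65.6 kcal/mol reaction energy in electronic energy between the minima at the two ends of the path at M06-2X/def2-TZVP//B3LYP-D3(BJ)/def2-SVP in the gas phase.

One level remains to be asked, and it supplies an 88.7 kcal/mol barrier in electronic energy above the minimum at the reactant end of the path at ωB97M-V/def2-TZVP//B3LYP-D3(BJ)/def2-SVP in the gas phase, along with a 65.3 kcal/mol reaction energy in electronic energy between the minima at the two ends of the path at ωB97M-V/def2-TZVP//B3LYP-D3(BJ)/def2-SVP in the gas phase. Here, set against B3LYP-D3(BJ)/def2-SVP, ωB97M-V/def2-TZVP//B3LYP-D3(BJ)/def2-SVP lowers the barrier, counted from the minimum at the reactant end of the path, by 2.9 kcal/mol, both in electronic energy in the gas phase.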